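`CS(=O)(=O)[N:8]=[N+:4]=[N-:2].COB(OC)[CH:1]=[CH2:5]`

Five atoms make the ring in which the bonds change, N8, N4, N2, C5 and C1, in `CS(=O)(=O)[N:8]=[N+:4]=[N-:2].COB(OC)[CH:1]=[CH2:5]>>COB(OC)[C@@H:1]1[N:8](S(C)(=O)=O)[N:4]=[N:2][CH2:5]1`. The azide chain runs from N8 through N4 to N2, with the methanesulfonyl group on N8. The alkene has the boron with its two methoxy groups on C1 and a bare methylene end at C5. Two bonds form, N8-C1 and N2-C5. N8-N4 and C1-C5 each drop to a single bond. The step drawn here, read from left to right, is a 1,3-dipolar cycloaddition of an azide to an alkene.

How high is the barrier of this one saddle point? Which kind of energy does the number belong to, and from which zero is it counted?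

One convention to start with: unless something else is named, an energy here is an electronic energy at ωB97M-V/def2-TZVP on geometries from B3LYP-D3(BJ)/def2-SVP in the gas phase and a barrier is counted from the separated molecules. On that count the saddle point stands at a barrier of 15.3 kcal/mol at ωB97M-V/def2-TZVP//B3LYP-D3(BJ)/def2-SVP in the gas phase, in electronic energy, above the separated molecules.

Now up the ladder of energy kinds. Zero-point energy is the next rung, and with it the calculation has a barrier of 16.8 kcal/mol at ωB97M-V/def2-TZVP//B3LYP-D3(BJ)/def2-SVP in the gas phase, in electronic energy with zero-point energy, above the separated molecules. Enthalpy comes next, with a barrier of 16.1 kcal/mol at ωB97M-V/def2-TZVP//B3LYP-D3(BJ)/def2-SVP in the gas phase, in enthalpy, above the separated molecules. Free energy in the harmonic treatment stands at a barrier of 30.7 kcal/mol at ωB97M-V/def2-TZVP//B3LYP-D3(BJ)/def2-SVP in the gas phase, in free energy (harmonic, 1 atm), above the separated molecules.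

Note to self on low modes after Grimme: each vibration's entropy is placed between that of a harmonic oscillator and that of a free rotor, the softer the vibration the closer to the rotor, while zero-point energy and enthalpy stay harmonic. With that treatment the saddle point comes out at a barrier of 31.3 kcal/mol at ωB97M-V/def2-TZVP//B3LYP-D3(BJ)/def2-SVP in the gas phase, in free energy (low modes after Grimme, 1 atm), above the separated molecules.

The standard state is the last rung. The harmonic treatment then has a barrier of 28.8 kcal/mol at ωB97M-V/def2-TZVP//B3LYP-D3(BJ)/def2-SVP in the gas phase, in free energy (harmonic, 1 M), above the separated molecules. The treatment after Grimme has a barrier of 29.4 kcal/mol at ωB97M-V/def2-TZVP//B3LYP-D3(BJ)/def2-SVP in the gas phase, in free energy (low modes after Grimme, 1 M), above the separated molecules.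

Everything so far starts from the separated molecules. The two partners also form a complex, and that minimum at the reactant end of the path is a zero of its own. From that complex, the calculation has a barrier of 22.5 kcal/mol at ωB97M-V/def2-TZVP//B3LYP-D3(BJ)/def2-SVP in the gas phase, in electronic energy, above the complex of the two partners. The same zero with low modes after Grimme gives a barrier of 25.0 kcal/mol at ωB97M-V/def2-TZVP//B3LYP-D3(BJ)/def2-SVP in the gas phase, in free energy (low modes after Grimme, 1 atm), above the complex of the two partners.

How far apart do the two zeros lie at the level of the geometries? Counted from the complex of the two partners the barrier in electronic energy at B3LYP-D3(BJ)/def2-SVP in the gas phase is 10.4 kcal/mol higher than counted from the separated molecules. The depth of the complex is no sharp number here: in a double-zeta basis close partners borrow each other's basis functions, and that lowers both the complex and the transition state by a few kcal/mol against the separated molecules.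

Where does the step lead? The step has a reaction energy of -23.7 kcal/mol at ωB97M-V/def2-TZVP//B3LYP-D3(BJ)/def2-SVP in the gas phase, in electronic energy, between the minima at the two ends of the path. The geometry level has a reaction energy of -20.3 kcal/mol at B3LYP-D3(BJ)/def2-SVP in the gas phase, in electronic energy, between the minima at the two ends of the path.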